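Question: which bonds change in the step `Brc1ccc([C@H:2]2[CH2:9][CH:8]=[N:5]2)cc1>>Brc1ccc(/[CH:2]=[N:5]/[CH:8]=[CH2:9])cc1`, and how high is its barrier?

Answer: The para-bromophenyl group sits on C2, which also carries one hydrogen and is the only stereocentre of the reactant. The neighbours of C2 are N5 and the methylene carbon C9. The fourth atom of the group, C8, carries one hydrogen and is joined to N5 by a double bond. The step drawn here, read from left to right, is a four-electron ring opening of a 1-azetine.

The reactant `Brc1ccc([C@H:2]2[CH2:9][CH:8]=[N:5]2)cc1` contains a four-membered ring of one nitrogen and three carbons, and the aryl group stands outside that ring as a substituent. Going round the ring as drawn, C2 is singly bonded to N5 and to C9, and C9 is singly bonded to C8. C9-C2 breaks, and that is the only bond lost. No bond forms between atoms that were unbonded in the reactant. The other three ring bonds change their order: N5-C2 rises to a double bond, C9-C8 rises to a double bond, and C8-N5 drops to a single bond. No hydrogen moves from one atom to another, and the bromine and the benzene ring stay as drawn.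

The product `[CH2:9]=[CH:8]/[N:5]=[CH:2]/c1ccc(Br)cc1` is an open chain, with C2, N5, C8 and C9 in a row and a double bond on each side of the central single bond. C2 now bears the aryl group and one hydrogen and has lost its stereocentre, N5 carries the chain onward to C8, drawn trans to the aryl group, and C9 is a terminal methylene end.

Geometries from B3LYP-D3(BJ)/def2-SVP; on them electronic energies in the gas phase, barriers from the reactant at its lowest located minimum. This step's barrier reads 25.8 kcal/mol at B3LYP-D3(BJ)/def2-SVP and 24.4 kcal/mol at B3LYP-D3(BJ)/def2-TZVP, a move by -1.4 kcal/mol. The 328 steps of its class computed alike show -1.3 kcal/mol in the median for that change, eight of ten between -1.7 kcal/mol and -0.7 kcal/mol: this step lies inside that span. The barrier at B3LYP-D3(BJ)/def2-SVP with the class's median added came within 0.6 kcal/mol of the barrier at B3LYP-D3(BJ)/def2-TZVP in eight of ten or more of these steps: allow for as much on a next step of the class. On this step itself 25.8 kcal/mol with the median added gives 24.5 kcal/mol, 0.1 kcal/mol from the 24.4 kcal/mol at B3LYP-D3(BJ)/def2-TZVP: within that allowance.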